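Bonds to account for in `CC(=O)/[CH:9]=[CH:6]/[CH:7]=[CH2:2].C/[N:3]=[CH:4]/C1CC1>>CC(=O)[C@@H:9]1[CH:6]=[CH:7][CH2:2][C@@H:4](C2CC2)[N:3]1C`: C2-C4 and C9-N3 have to form. In the product these two close a six-membered ring through C9, C6, C7, C2, C4 and N3. C4-N3 drops to a single bond, C6-C9 drops to a single bond, C2-C7 drops to a single bond, and C7-C6 rises to a double bond. The acetyl group stays on C9, the cyclopropyl group on C4 and the methyl group on N3. The step drawn here, read from left to right, is a hetero-Diels-Alder reaction of a diene with a heterodienophile.

The saddle point and the minima on both sides were optimised at B3LYP-D3(BJ)/def2-SVP in the gas phase, and the frequencies come from that level as well. At the saddle point the reacting atoms form a ring of six atoms, exo, with the acetyl carbonyl group s-cis to the reacting C6-C9 double bond. Every other level below is a single point on those structures, with nothing reoptimised.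

Things to pin down: how high is the barrier at the level that found these structures, what is the reaction energy there, and what do the other two levels give for each?

Convention for these notes: energies are given in electronic energy at B3LYP-D3(BJ)/def2-SVP in the gas phase and a barrier is counted from the separated molecules, unless something else is named. Starting from the two separate reactants, the calculation gives a barrier of 18.8 kcal/mol at B3LYP-D3(BJ)/def2-SVP in the gas phase, in electronic energy, above the separated molecules. Going on to the product, the relaxed structures yield a -26.9 kcal/mol reaction energy at B3LYP-D3(BJ)/def2-SVP in the gas phase, in electronic energy, between the separate, relaxed molecules of the two sides.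

Now a change of basis set. What comes out at B3LYP-D3(BJ)/6-31G(d)? The single point on the saddle point yields a barrier of 19.5 kcal/mol at B3LYP-D3(BJ)/6-31G(d)//B3LYP-D3(BJ)/def2-SVP in the gas phase, in electronic energy, above the separated molecules. For the two sides of the reaction, the single points on the minima yield a -24.4 kcal/mol reaction energy at B3LYP-D3(BJ)/6-31G(d)//B3LYP-D3(BJ)/def2-SVP in the gas phase, in electronic energy, between the separate, relaxed molecules of the two sides. In electronic energy in the gas phase, the change from B3LYP-D3(BJ)/def2-SVP to B3LYP-D3(BJ)/6-31G(d)//B3LYP-D3(BJ)/def2-SVP moves the barrier, counted from the separated molecules, by 0.7 kcal/mol: the two values count as about the same.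

The third level is ωB97M-V/def2-TZVP, which has a different functional and a different basis set from the level of the geometry. How high is the barrier there, and what is the reaction energy? On the saddle point this single point returns a barrier of 24.2 kcal/mol at ωB97M-V/def2-TZVP//B3LYP-D3(BJ)/def2-SVP in the gas phase, in electronic energy, above the separated molecules. The two sides of the reaction come to a -28.7 kcal/mol reaction energy at ωB97M-V/def2-TZVP//B3LYP-D3(BJ)/def2-SVP in the gas phase, in electronic energy, between the separate, relaxed molecules of the two sides. In electronic energy in the gas phase, the change from B3LYP-D3(BJ)/def2-SVP to ωB97M-V/def2-TZVP//B3LYP-D3(BJ)/def2-SVP raises the barrier, counted from the separated molecules, by 5.4 kcal/mol.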